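Notes for later. The forecaster could see the structures, the level, the medium and the bonds that change, but it could see no number of the calculation. The step as drawn: `O=[C:3]([CH:1]=[N+:5]=[N-:4])[CH2:7]CC(F)F>>[N:4]#[N:5].O=[C:3]=[CH:1][CH2:7]CC(F)F`. As drawn, from left to right, this step is a Wolff rearrangement.

Reading the left side first: C3 is the carbonyl carbon, bonded to the oxygen, to the diazo carbon C1 and to the methylene carbon C7. C7 is bonded to a further methylene group, and that group is bonded to a difluoromethyl end. On the right side, N4 and N5 have left as dinitrogen and C7 is bonded to C1. C7-C1 forms. C7-C3 and C1-N5 break. C3-C1 rises to a double bond, and N5-N4 rises to a triple bond.

The forecaster reasoned that losing dinitrogen from C1 should be a costly cleavage because conjugation with the carbonyl should stabilise the diazo group. It reasoned that migration in the same motion should lower that cost somewhat. The forecaster judged that these two effects should fix the height of the barrier. For the geometry, the forecaster pictured the stretching of C1-N5 as the main motion at the saddle point, with the migration of C7 trailing it. It reasoned that C7 should stay much closer to C3 than to C1. It expected C7-C1 to be only partly formed and C7-C3 to be stretched slightly from a normal single bond. The forecaster argued that the forming bond should still be far from its final length and that the breaking bond should be barely perturbed. It expected the release of dinitrogen to make the reaction strongly favourable. The forecaster concluded that the transition state should be early.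

Now the calculation, starting with the height: barriers are counted from the reactant at its lowest located minimum; unless something else is named they are given in electronic energy, in the gas phase, at ωB97M-V/def2-TZVP//B3LYP-D3(BJ)/def2-SVP. In the calculation, keeping the structures of the saddle point and of the minima on both sides as B3LYP-D3(BJ)/def2-SVP gave them, the barrier in electronic energy above the reactant at its lowest located minimum in the gas phase is 45.3 kcal/mol at B3LYP-D3(BJ)/def2-SVP, 39.0 kcal/mol at B3LYP-D3(BJ)/def2-TZVP, 38.1 kcal/mol at M06-2X/def2-TZVP, 50.0 kcal/mol at PBE0-D3(BJ)/def2-SVP and 33.6 kcal/mol at ωB97M-V/def2-TZVP. The blind forecast of 27.0 kcal/mol for the barrier in electronic energy above the reactant at its lowest located minimum at ωB97M-V/def2-TZVP//B3LYP-D3(BJ)/def2-SVP in the gas phase was 6.6 kcal/mol too low. The energy balance of the step is a reaction energy of -32.2 kcal/mol in electronic energy between the separate, relaxed molecules of the two sides at ωB97M-V/def2-TZVP//B3LYP-D3(BJ)/def2-SVP in the gas phase. A check on the surroundings: going from the gas phase to the SMD (solvation model based on density) continuum model of acetonitrile at B3LYP-D3(BJ)/def2-SVP, in electronic energy, moves the barrier, counted from the reactant at its lowest located minimum, by 0.2 kcal/mol, which counts as about the same. A second check: going from the gas phase to the SMD (solvation model based on density) continuum model of toluene at B3LYP-D3(BJ)/def2-SVP, in electronic energy, moves the barrier, counted from the reactant at its lowest located minimum, by 0.7 kcal/mol, which counts as about the same.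

Next the geometry, beginning with the bond that C7 gives up. The optimised structures have C7-C3 measuring 1.52 Å at the reactant end of the path and C7-C3 measuring 1.59 Å at the transition state. The forecast of 1.60 Å for C7-C3 was 0.01 Å too long, which counts as a hit. On the other side of C7 the geometry has C7-C1 measuring 1.51 Å at the product end of the path and C7-C1 measuring 2.21 Å at the transition state. The forecast of 2.15 Å for C7-C1 was 0.06 Å too short, which counts as a hit. The bond to the departing nitrogen goes with C1-N5 measuring 1.31 Å at the reactant end of the path and C1-N5 measuring 2.21 Å at the transition state.

To say how far each bond has come, I need a measure: by bond order is meant the Wiberg bond order in the IAO basis, by charge the IAO charge, at B3LYP-D3(BJ)/def2-SVP. The diazo carbon C1 carries -0.30 e on C1 at the reactant end of the path and -0.22 e on C1 at the transition state. Its nitrogen neighbour N5 carries 0.26 e on N5 at the reactant end of the path and 0.05 e on N5 at the transition state. The two bonds at C1 that are being exchanged show a bond order of 0.20 for C1-N5 and a bond order of 0.18 for C7-C1. Around C3 the values are a bond order of 0.80 for C7-C3 and a bond order of 1.36 for C3-C1. The dinitrogen unit stands at a bond order of 2.96 for N5-N4. For the departing nitrogen, C1-N5 has covered 85% of the way to its product bond order. For the migrating carbon, C7-C1 has covered 18% of the way to its product bond order. At its old partner, C7-C3 has covered 18% of the way to its product bond order. The three forming and breaking bonds have made 40% of their change in bond order on average. On the sequence, along the path C1-N5 changes before C7-C1. The path runs in one stage. The blind forecast that the transition state would be early does not hold: the saddle point is central.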